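Let us take our time over what is on the board. Here is the reaction as drawn: `c1cc(C[C:3]#[CH:6])co1.C1CO[BH:2]O1>>c1cc(C[C:3](=[CH2:6])[B:2]2OCCO2)co1`.

We begin with the alkyne partner. C3 and C6 are the two carbons of the triple bond. C6 stands at the open end of the chain and carries a single hydrogen. C3 carries a methylene group, and that methylene joins it to a furan ring, whose atoms bear no labels in the drawing. Now the boron partner. B2 carries H2 and two oxygens, and those oxygens are tied to each other through a two-carbon bridge, so B2 is part of a ring.

As drawn, from left to right, this step is a hydroboration of an alkyne by a free monomeric borane, boron and hydrogen adding to one side over four centres.

Reading across the arrow, we count two new bonds and one lost bond: C3-B2 forms, C6-H2 forms, and B2-H2 breaks. C3-C6 is drawn triple on the left and double on the right. On the right, C3 holds the boron ring and the methylene group, and C6 holds the former H2 beside the hydrogen it came with. So boron goes to the inner carbon of the triple bond and the hydrogen to the terminal one.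

Nothing on the drawing tells us how high the climb to this change is, or where along the way its top lies. Those are the matters we want from the calculation, so we fix our terms. For the energies, here the level is B3LYP-D3(BJ)/def2-SVP in the gas phase, energies are told in electronic energy and a barrier is measured from the complex of the two partners, save where something else is named. For the bonds, the charges are IAO charges and the bond orders are of Wiberg's kind, in the IAO basis.

With C3, C6, B2 and H2 in view, once 2% of the stretch of the path in which the bonds change lies behind, the electronic energy at B3LYP-D3(BJ)/def2-SVP in the gas phase has come to 21.5 kcal/mol above the complex of the two partners; C3-B2 measures 2.38 Å (bond order 0.13), C6-H2 measures 2.32 Å (0.00), B2-H2 measures 1.20 Å (0.92).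

Where does the transition state lie on that stretch? The transition state comes at 54% of the stretch of the path in which the bonds change. How high does it stand? Its height comes out as a 37.5 kcal/mol barrier above the complex of the two partners, in electronic energy at B3LYP-D3(BJ)/def2-SVP in the gas phase. Beside that stands a 38.3 kcal/mol barrier above the complex of the two partners, in electronic energy at ωB97M-V/def2-TZVP//B3LYP-D3(BJ)/def2-SVP in the gas phase.

How far have the bond changes come at that point? Judged by how far the bond changes have come at the transition state, 36% on average (under 40% early, over 60% late), the transition state is early; the per cent of the stretch says where it lies on the way, which is another measure. Now we set C3-B2 beside C6-H2 at the same point. At the transition state, C3-B2 is further along than C6-H2. As for the profile, the path has a single stage.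

Then we read C3-B2, C6-H2 and B2-H2 again near the close of the stretch: once 98% of the stretch of the path in which the bonds change lies behind, the electronic energy at B3LYP-D3(BJ)/def2-SVP in the gas phase has come to 5.6 kcal/mol below the complex of the two partners; C3-B2 measures 1.50 Å (bond order 0.91), C6-H2 measures 1.11 Å (0.90), B2-H2 measures 2.02 Å (0.04).

From the point at 98% of that stretch the energy has 40.0 kcal/mol yet to fall to the minimum at the product end of the path. The step carries a reaction energy of -45.6 kcal/mol between the minima at the two ends of the path, in electronic energy at B3LYP-D3(BJ)/def2-SVP in the gas phase.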